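`C[Si](C)(C)/[CH:8]=[CH:5]/[CH2:3][B:9](Cl)Cl>>C[Si](C)(C)[C@H:8]([CH:5]=[CH2:3])[B:9](Cl)Cl`

`Cl[B:9](Cl)[CH2:3]/[CH:5]=[CH:8]/C1CCCC1>>Cl[B:9](Cl)[C@H:8](C1CCCC1)[CH:5]=[CH2:3]`

As drawn, from left to right, either reaction is a 1,3-borotropic shift of an allylboron compound.

Same in both reactions: the boron end and the three-carbon chain. B9 carries two chlorines and is bonded to C3, a methylene carbon. C3 is joined to C5, and C5 is double-bonded to C8, with the alkene drawn trans. In both, the new bond B9-C8 forms and B9-C3 breaks, so boron ends up at the opposite end of the chain. C5-C8 drops to a single bond and C3-C5 rises to a double bond. Each reaction turns one molecule into an isomer of itself, with no atom entering or leaving.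

One group is changed, and it sits on C8. The trimethylsilyl member has a trimethylsilyl group there, attached through silicon. The cyclopentyl member has a cyclopentyl group there, a five-membered carbon ring attached through one ring carbon. So the changed group stands directly on an atom that gains a bond, the carbon that takes up B9.

Each product has a vinyl group, with C3 as its methylene end. C8 is now a stereocentre drawn as one enantiomer, carrying hydrogen, the vinyl group, the dichloroboryl group and the changed group.

No structure is optimised anew for the other kind of energy: geometries and harmonic frequencies are those of B3LYP-D3(BJ)/def2-SVP; a gap is called only where it is larger than 1.0 kcal/mol; for either member a barrier is the height above the reactant at its lowest located minimum; the level and the medium stay the same throughout: B3LYP-D3(BJ)/def2-SVP, in the gas phase; zero-point-corrected means that the zero-point energy of the harmonic vibrations is added to the electronic energy.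

For the trimethylsilyl member the barrier in electronic energy is 21.2 kcal/mol, for the cyclopentyl member it is 23.3 kcal/mol; the gap is 2.1 kcal/mol, and the lower barrier is the trimethylsilyl member's.

The barriers in the zero-point-corrected energy are 21.0 kcal/mol for the trimethylsilyl member and 23.0 kcal/mol for the cyclopentyl member; between the two lies a gap of 2.0 kcal/mol, the trimethylsilyl member being the lower.

The trimethylsilyl member's barrier moves by -0.2 kcal/mol from electronic energy to the zero-point-corrected energy, the cyclopentyl member's by -0.3 kcal/mol: the gap (the cyclopentyl member's barrier less the trimethylsilyl member's) goes from +2.1 kcal/mol to +2.0 kcal/mol and so moves by 0.1 kcal/mol.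

For the 90 pairs counted in this class, which 91 reactions make up, the same change of the kind of energy moves a barrier by 0.7 kcal/mol in the median and a pair's gap by 0.2 kcal/mol, sizes without sign; eight of ten gaps move by 0.4 kcal/mol or less; counted over the 56 pairs whose gap is called in electronic energy: the same order in the zero-point-corrected energy in 54, the other order in none, too close to call in 2; this pair is among those counted.

Turning to a further pair of the class, what the gap is in electronic energy serves as the estimate in the zero-point-corrected energy, and eight of ten stay within 0.4 kcal/mol of that; a single barrier is another matter: its median move, 0.7 kcal/mol, is at least twice the gap's, 0.2 kcal/mol; these numbers leave aside how near the harmonic treatment comes to the truth.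

Here the gap moves by 0.1 kcal/mol, which is within the allowance of 0.4 kcal/mol; the order of the two holds, with the trimethylsilyl member the lower in electronic energy as in the zero-point-corrected energy.

How often such an estimate holds was counted on some computed cases of the class; for further cases it may hold less often.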